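`Br[C:10]1=[CH:8]CCC1.C[C:4](=[O:3])[O:5][OH:9]`

Bromine sits on C10. C10 is double-bonded to C8, and C8 carries one hydrogen. The molecule is a ring of five carbons, and three of them are methylene groups. The partner is a peracid: C4 carries a methyl group and is double-bonded to O3, and C4 is joined through O5 to O9, which carries H9.

I write the step down: `Br[C:10]1=[CH:8]CCC1.C[C:4](=[O:3])[O:5][OH:9]>>Br[C@@:10]12CCC[C@@H:8]1[O:9]2.C[C:4]([OH:3])=[O:5]`. The step drawn here, read from left to right, is an epoxidation of an alkene by a peracid (the Prilezhaev reaction).

I read off the changes. C10-O9 forms, and C8-O9 forms. H9-O3 forms. O9-H9 breaks, and O9-O5 breaks. The product carries a three-membered ring with one oxygen, fused to the ring of five.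

The forecaster reasoned that O9 would attack the pi bond as an electrophile. It reasoned that the bromine would pull density out of that bond. It expected this pull to outweigh the donation from the ring methylene groups. That should leave the barrier above that of a plain cycloalkene. The forecaster expected the whole step to run strongly downhill. It reasoned that a weak oxygen-oxygen bond and the pi bond would give way to two carbon-oxygen bonds and a strong acid group. The new ring and the bromine on it should trim that release a little.

Now I need a number for the climb. The setting, unless another is named: electronic energy, ωB97M-V/def2-TZVP//B3LYP-D3(BJ)/def2-SVP, the gas phase, with a barrier measured from the separated molecules. The saddle point stands at a barrier of 24.0 kcal/mol above the separated molecules, in electronic energy at ωB97M-V/def2-TZVP//B3LYP-D3(BJ)/def2-SVP in the gas phase. The blind forecast of 17.0 kcal/mol for the barrier in electronic energy above the separated molecules at ωB97M-V/def2-TZVP//B3LYP-D3(BJ)/def2-SVP in the gas phase lies 7.0 kcal/mol under the calculated value.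

Next question: where does the count begin? I move the zero and get a barrier of 29.1 kcal/mol above the complex of the two partners, in electronic energy at ωB97M-V/def2-TZVP//B3LYP-D3(BJ)/def2-SVP in the gas phase. I check the gap between the two zeros at the geometry's own level. Counted from the complex of the two partners the barrier in electronic energy at B3LYP-D3(BJ)/def2-SVP in the gas phase is 7.3 kcal/mol higher than counted from the separated molecules. Keep basis-set superposition in mind: with a double-zeta basis, partners that sit close use each other's basis functions, so the complex and the saddle point both come out a few kcal/mol too low relative to the separated molecules.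

Now I keep the geometries and change the level. The barrier in electronic energy above the separated molecules in the gas phase, always with the saddle point and the minima on both sides as optimised at B3LYP-D3(BJ)/def2-SVP, comes to 11.1 kcal/mol at B3LYP-D3(BJ)/def2-SVP, 15.4 kcal/mol at B3LYP/6-31G(d), 13.1 kcal/mol at B3LYP-D3(BJ)/def2-TZVP, 25.4 kcal/mol at M06-2X/6-31G(d) and 24.0 kcal/mol at ωB97M-V/def2-TZVP. I take the shifts one at a time. In electronic energy in the gas phase, the change from B3LYP-D3(BJ)/def2-SVP to B3LYP/6-31G(d)//B3LYP-D3(BJ)/def2-SVP raises the barrier, counted from the separated molecules, by 4.3 kcal/mol. The next change is the basis. In electronic energy in the gas phase, the change from B3LYP-D3(BJ)/def2-SVP to B3LYP-D3(BJ)/def2-TZVP//B3LYP-D3(BJ)/def2-SVP raises the barrier, counted from the separated molecules, by 2.0 kcal/mol. One more shift remains. In electronic energy in the gas phase, the change from B3LYP-D3(BJ)/def2-SVP to M06-2X/6-31G(d)//B3LYP-D3(BJ)/def2-SVP raises the barrier, counted from the separated molecules, by 14.3 kcal/mol.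

Media come last: two of them, each with two models. At B3LYP-D3(BJ)/def2-SVP, in electronic energy, a conductor-like polarizable continuum model of acetonitrile in place of the gas phase lowers the barrier, counted from the separated molecules, by 1.4 kcal/mol. Now the other model of that medium. At B3LYP-D3(BJ)/def2-SVP, in electronic energy, the SMD (solvation model based on density) continuum model of acetonitrile in place of the gas phase moves the barrier, counted from the separated molecules, by 0.2 kcal/mol: the two values count as about the same. Then the second medium. At B3LYP-D3(BJ)/def2-SVP, in electronic energy, a conductor-like polarizable continuum model of toluene in place of the gas phase moves the barrier, counted from the separated molecules, by 0.6 kcal/mol: the two values count as about the same. Its other model comes next. At B3LYP-D3(BJ)/def2-SVP, in electronic energy, the SMD (solvation model based on density) continuum model of toluene in place of the gas phase moves the barrier, counted from the separated molecules, by 0.8 kcal/mol: the two values count as about the same.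

Where does the step lead? The step delivers a reaction energy that comes to -53.0 kcal/mol between the separate, relaxed molecules of the two sides, in electronic energy at ωB97M-V/def2-TZVP//B3LYP-D3(BJ)/def2-SVP in the gas phase. The blind forecast of -55.0 kcal/mol for the reaction energy in electronic energy between the separate, relaxed molecules of the two sides at ωB97M-V/def2-TZVP//B3LYP-D3(BJ)/def2-SVP in the gas phase lies 2.0 kcal/mol under the calculated value and counts as a hit. The path ends with a reaction energy that comes to -56.7 kcal/mol between the minima at the two ends of the path, in electronic energy at ωB97M-V/def2-TZVP//B3LYP-D3(BJ)/def2-SVP in the gas phase. I also find a reaction energy that comes to -56.6 kcal/mol between the minima at the two ends of the path, in electronic energy at B3LYP-D3(BJ)/def2-SVP in the gas phase.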